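Which bonds have to be made and broken in `Br[C:3]#[N+:7][O-:6].COC(=O)[C:1]#[C:5]C(F)(F)F>>COC(=O)[c:1]1[c:3](Br)[n:7][o:6][c:5]1C(F)(F)F`, and what barrier does this step have?

The step drawn here, read from left to right, is a 1,3-dipolar cycloaddition of a nitrile oxide to an alkyne.

Two bonds have to be made, C3-C1 and O6-C5, and the drawing has no bond that breaks. The nitrile oxide `[O-:6][N+:7]#[C:3]Br` has C3 triply bonded to N7, which bears a formal positive charge, and N7 singly bonded to O6, which bears a formal negative charge; bromine is the other substituent on C3. The alkyne `COC(=O)[C:1]#[C:5]C(F)(F)F` has its triple bond between C1 and C5, with the methyl ester group on C1 and the trifluoromethyl group on C5. The new bond C3-C1 joins the bromine-bearing carbon to the ester-bearing carbon, and the new bond O6-C5 joins the charged oxygen to the carbon with the trifluoromethyl group. The product `COC(=O)[c:1]1[c:3](Br)[n:7][o:6][c:5]1C(F)(F)F` is an isoxazole, a five-membered ring with no formal charges, whose atoms run O6, N7, C3, C1, C5 and back to O6. C3-N7 and C1-C5, triple bonds in the reactants, are ring bonds in it.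

Every barrier here is an electronic energy at B3LYP-D3(BJ)/def2-SVP; the zero of every barrier is the separated molecules; the geometries are those optimised in the gas phase, and a solvent model enters by single-point energies on them. In the gas phase this step's barrier is 4.3 kcal/mol; in a conductor-like polarizable continuum model of acetonitrile it is 5.3 kcal/mol; that makes a shift of +1.0 kcal/mol. Across the 285 steps counted in this class, the same change of medium shifts the barrier by +2.0 kcal/mol in the median, and by +1.1 kcal/mol to +2.9 kcal/mol in eight of ten; this step is one of the counted; it lies below that span. When a further step of the class is taken up, its barrier in the gas phase plus 2.0 kcal/mol stands for the one in the conductor-like model of acetonitrile, the margin being 0.9 kcal/mol, the farthest that the span runs from its median; the margin takes up the spread of the shift: how near a continuum model comes to a real solvent is another matter. On the present step 4.3 kcal/mol plus 2.0 kcal/mol comes out at 6.3 kcal/mol; the calculation in the conductor-like model of acetonitrile gives 5.3 kcal/mol, a distance of 1.0 kcal/mol, outside the margin; with nothing added the gap would be the same, 1.0 kcal/mol.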